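Start with the groups: in `COC(=O)[C:3](/[CH:1]=[N:6]/c1ccncc1)=[N+:8]=[N-:5]>>COC(=O)[c:3]1[cH:1][n:6](-c2ccncc2)[n:5][n:8]1`, C3 carries the methyl ester group, C1 carries one hydrogen, and N6 carries a pyridine ring, joined through the ring carbon opposite the pyridine nitrogen. The step drawn here, read from left to right, is a ring closure of an alpha-diazoimine to a 1,2,3-triazole.

What does the reactant look like along its reacting atoms? You can walk a chain of five: N5, N8, C3, C1, N6. C3 is the diazo carbon. A double bond joins it to N8, and a second double bond joins N8 to the end nitrogen N5. As drawn, N8 holds a formal positive charge and N5 a formal negative charge, and the molecule as a whole is neutral. C3 is joined to C1 by a single bond, and C1 is joined to N6 by the double bond of the imine. The two ends of your chain are N5 and N6.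

Which bond has to form? N6-N5 forms, and it links those two ends. And the bonds already there? C1-C3, a single bond as drawn, gains double-bond character. N6-C1, the imine double bond as drawn, becomes a ring bond of the triazole, and so do C3-N8 and N8-N5, both drawn double in the reactant.

The product has a five-membered ring, and the formal charges on N8 and N5 are gone. In it, C3 still bears the methyl ester group, C1 its hydrogen, and N6 the pyridine ring, with N6 now bonded to N5 as well.

Geometries from B3LYP-D3(BJ)/def2-SVP; on them electronic energies in the gas phase, barriers from the reactant at its lowest located minimum. 7.7 kcal/mol at B3LYP-D3(BJ)/def2-SVP, 8.8 kcal/mol at B3LYP-D3(BJ)/def2-TZVP: this step's barrier moves by +1.1 kcal/mol between the two. In its class, 71 steps computed alike, the same change comes to +1.0 kcal/mol in the median and to between +0.5 kcal/mol and +1.3 kcal/mol in eight of ten: this step lies inside that span. A next step of this class computed alike: its barrier at B3LYP-D3(BJ)/def2-SVP plus the class's median, give or take 0.5 kcal/mol, is what to expect at B3LYP-D3(BJ)/def2-TZVP: it held in eight of ten or more of these steps. This step's own sum, 8.7 kcal/mol, misses its barrier at B3LYP-D3(BJ)/def2-TZVP by 0.1 kcal/mol: within the allowance; without the median added the miss is 1.1 kcal/mol; this step is one of the 71 steps counted.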